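Read the drawing before anything else: `CC(C)(c1ccccc1F)[C:2]#[CH:5].C[B:7](Cl)[Cl:4]>>CC(C)(c1ccccc1F)/[C:2](=[CH:5]/[Cl:4])[B:7](C)Cl`. At one end of the triple bond, C2 carries a quaternary carbon, and that carbon bears two methyl groups and a benzene ring with a fluorine beside the point of attachment. At the other end, C5 carries nothing but its hydrogen. On the other molecule, B7 carries a methyl group and two chlorines, and Cl4 is one of those chlorines. Partner A is `[CH:5]#[C:2]C(C)(C)c1ccccc1F`, which bears C2 and C5, and partner B is `C[B:7](Cl)[Cl:4]`, which bears Cl4 and B7. As drawn, from left to right, this step is a haloboration of an alkyne, boron and the halogen adding to one side over four centres.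

What has to change? Two bonds form, C2-B7 and C5-Cl4, and one breaks, B7-Cl4. The triple bond C2-C5 is drawn as a double bond in the product. The carbon that takes boron is the one beside the quaternary centre, and the carbon that takes chlorine is the one with the hydrogen. The drawing leaves three questions open. Is there an intermediate between the two ends? Do the three bonds move at one pace, or does one of them run ahead? And what does the passage cost?

For this pair of molecules, the path runs in two stages through a single transition state, with no minimum between them. What does the saddle point look like beside the ends of the path? Boron and its chlorine begin with B7-Cl4 at 1.77 Å at the reactant end of the path. The optimised transition state has C2-B7 at 1.74 Å and C5-Cl4 at 2.45 Å and B7-Cl4 at 1.96 Å at the transition state. The new bonds finish with C2-B7 at 1.57 Å at the product end of the path and C5-Cl4 at 1.76 Å.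

How far has each bond come on its way from reactant to product? Charges are IAO charges and bond orders are Wiberg bond orders in the IAO basis, at B3LYP-D3(BJ)/def2-SVP. On that measure, C2-B7 has covered 63% of the way to its product bond order at the transition state, and C5-Cl4 has covered 21% of the way to its product bond order. B7-Cl4 has covered 35% of the way to its product bond order. What is the sequence along the path? Along the path C5-Cl4 lags behind C2-B7, and along the path C5-Cl4 and B7-Cl4 change together. Where between reactant and product does this point lie? On average the three forming and breaking bonds stand at 40% of their change in bond order at the transition state, and the transition state is early.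

Now the energies, whose terms need fixing. What follows is free energy (harmonic, 1 atm) at ωB97M-V/def2-TZVP on geometries from B3LYP-D3(BJ)/def2-SVP in the gas phase, with each barrier counted from the complex of the two partners, wherever nothing else is named. Which pairing of frontier orbitals lies closer? Here the gap from the HOMO of partner A to the LUMO of partner B at B3LYP-D3(BJ)/def2-SVP, 5.6 eV, is smaller than the gap from the HOMO of partner B to the LUMO of partner A at B3LYP-D3(BJ)/def2-SVP, 7.9 eV. What does it cost to bend each partner into shape? In the calculation, the electronic distortion energy of partner B at B3LYP-D3(BJ)/def2-SVP in the gas phase, 29.5 kcal/mol, is larger than that of partner A, 18.5 kcal/mol. What do the bent partners get back from each other? They meet with an electronic interaction energy of -32.9 kcal/mol between the two distorted partners at the transition state at B3LYP-D3(BJ)/def2-SVP in the gas phase. How high is the step, then? The computed climb is a barrier that comes to 26.5 kcal/mol above the complex of the two partners, in free energy (harmonic, 1 atm) at ωB97M-V/def2-TZVP//B3LYP-D3(BJ)/def2-SVP in the gas phase. And where does the step end? The path closes with a reaction energy of -5.5 kcal/mol between the minima at the two ends of the path, in free energy (harmonic, 1 atm) at ωB97M-V/def2-TZVP//B3LYP-D3(BJ)/def2-SVP in the gas phase.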